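Look first at what sits on the reacting atoms. The ketone `CC1C[CH:7](C)[C:5]1=O` is a ring of four carbons. C5 is its carbonyl carbon, and C7, next to it, carries a methyl group and one hydrogen. The partner is `O=[C:8]=[O:1]`, where C8 is the central carbon and O1 one of its two oxygens. The product `CC1C[CH:7](C)[C:8](=O)[O:1][C:5]1=O` is a ring of six atoms in which O1 stands between two carbonyl carbons, C5 and C8.

Which bonds must change? C7-C8 forms and C5-O1 forms, while C7-C5 breaks. The reacting atoms C5, C7, C8 and O1 form a ring of four atoms at the transition state.

What would you say from the structures alone? A forecaster who saw nothing else reasoned as follows. It reasoned that O1 would make contact with the carbonyl carbon C5 at the outset. It expected C7-C5 to stretch only once that contact was developing, so that C5-O1 would change before C7-C5. The forecaster argued that the ring bond should be largely broken before C7 could reach C8, so the transition state should be late. It thought that such staggered timing would make the path run in two stages through one saddle. The forecaster judged that nothing here would activate the small partner, and it expected a high barrier for that reason.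

Now walk along the path with me. Two conventions come before any number. On energies, unless something else is named, an energy here is an electronic energy at B3LYP-D3(BJ)/def2-SVP in the gas phase, and a barrier is counted from the complex of the two partners. On the bonds, bond orders are Wiberg bond orders in the IAO basis and charges are IAO charges.

Where do the four atoms stand at the start of the stretch? Look at the two contacts between the partners and at the ring bond of the ketone: 1% into the stretch of the path in which the bonds change, the electronic energy at B3LYP-D3(BJ)/def2-SVP in the gas phase stands at 28.3 kcal/mol above the complex of the two partners; C7-C8 is 2.41 Å long (bond order 0.03), C5-O1 is 2.44 Å long (0.02), C7-C5 is 1.69 Å long (0.85).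

How high is the top? The calculation finds a 61.7 kcal/mol barrier in electronic energy above the complex of the two partners at B3LYP-D3(BJ)/def2-SVP in the gas phase. On the same geometry the second method gives a 63.1 kcal/mol barrier in electronic energy above the complex of the two partners at ωB97M-V/def2-TZVP//B3LYP-D3(BJ)/def2-SVP in the gas phase. Concerning the height: the blind forecast of 55.0 kcal/mol for the barrier in electronic energy above the complex of the two partners at B3LYP-D3(BJ)/def2-SVP in the gas phase came out 6.7 kcal/mol too low.

And where on the path is that top? The transition state lies at 43% of the stretch of the path in which the bonds change. As to its position, the blind forecast that the transition state would be late does not hold: judged by how far the bond changes have come, the transition state is central.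

Move on to the middle of the stretch. Keep your eye on the same three distances, and ask yourself which of the two new contacts already looks like a bond there: 50% into the stretch of the path in which the bonds change, the electronic energy at B3LYP-D3(BJ)/def2-SVP in the gas phase stands at 59.9 kcal/mol above the complex of the two partners; C7-C8 is 1.82 Å long (bond order 0.61), C5-O1 is 2.18 Å long (0.21), C7-C5 is 2.24 Å long (0.17).

Do the two new bonds come in step? For this pair, along the path C5-O1 lags behind C7-C8. You can pin the ring bond down with one figure: C7-C5 reaches half of its change at 31% of the stretch of the path in which the bonds change. For the bond to oxygen, C5-O1 reaches half of its change at 74% of that stretch. Turning to the sequence of these two: the blind forecast that C5-O1 would change before C7-C5 along the path does not hold: along the path C7-C5 changes before C5-O1.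

One question is left, and it is about the form of the whole path. The forecast that the path would run in two stages does not hold: the path runs in one stage.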